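Take the drawing: `c1ccc(NC(/C=C/[c:4]2[cH:1][c:3]([O:2][C:6](C)(C)[CH:8]=[CH2:5])c(F)cc2)=O)cc1Cl>>C1C=C([C:3](=[O:2])[C@@H:1]([C:4]=1/C=C/C(Nc1cc(Cl)ccc1)=O)[CH2:5][CH:8]=[C:6](C)C)F`. C6 carries two methyl groups and is bonded to O2 and to the alkene carbon C8. C8 is doubly bonded to the methylene end C5. O2 sits on the ring carbon C3. One ring neighbour of C3 bears a fluorine. The other ring neighbour is C1, which carries only a hydrogen. C4 stands next to C1 and bears the side chain, an alkene joined to an amide with a chlorinated phenyl ring on nitrogen.

In kind, the step is a Claisen shift of an allyl aryl ether.

Two bonds change outright: C5-C1 forms and C6-O2 breaks. In the product O2-C3 becomes a double bond, so C3 is a ketone carbon. C8-C6 becomes a double bond there, and C5-C8 falls to a single bond. The reactant has a benzene ring; in the product C1 is a ring carbon with four single bonds.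

The forecaster reasoned that the ring would give up its benzene character with nothing in return. It reasoned that the two methyl groups on C6 would weaken C6-O2. It thought C6 could carry partial positive charge well. It expected the trisubstituted alkene between C6 and C8 to add stabilization. The forecaster expected these effects to lower the barrier. It expected C6-O2 to be stretched beyond a normal ether length at the transition state. The forecaster reasoned that C1 would be reluctant to give up its conjugation. C5-C1 should then also stay long.

Now for the structures themselves. For the ether bond the computation gives a C6-O2 separation of 1.46 Å at the path's reactant end. The two partial bonds come out as C5-C1 at 2.16 Å and C6-O2 at 2.13 Å at the saddle point. On the forming bond, the forecast of 2.45 Å for C5-C1 lay 0.29 Å too long. The forecast of 2.40 Å for C6-O2 came out 0.27 Å too long. The new carbon-carbon bond stands at C5-C1 measuring 1.57 Å in the path's last minimum.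

Lengths give one view of the structure, and bond orders give another. GFN2-xTB provided the Wiberg bond orders. The calculation puts a bond order of 0.35 for C5-C1 in the transition state and a bond order of 0.25 for C6-O2. The ring bonds at C1 show a bond order of 1.20 for C3-C1 and a bond order of 1.22 for C1-C4. The remaining bonds around the six reacting atoms come out with a bond order of 1.46 for O2-C3, a bond order of 1.40 for C8-C6 and a bond order of 1.48 for C5-C8.

Now for the height of the climb. Values are gas-phase electronic energy, counted from the minimum on the reactant side, where nothing else is named. The neural network potential OrbMol v2 yielded the energies and structures. The calculation shows a 31.1 kcal/mol barrier. The blind guess of 31.0 kcal/mol for the barrier turned out 0.1 kcal/mol too low. The step as a whole comes with a 7.1 kcal/mol reaction energy between the two end minima. The path was traced from a single starting conformer. The potential approximates ωB97M-V/def2-TZVPD. One shift fitted to DFT on steps of this kind lowered the energy of the saddle point by three tenths of a kcal/mol.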